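Note to self on the ring contraction `N[CH:3]1[O:6][C:4](=O)N[CH2:9]1>>N[CH:3]=[O:6].O=[C:4]1N[CH2:9]1`. The forecaster could see the drawn structures, the list of bonds that change, the level and the medium. It could see no energy, no length and no bond order from the calculation.

What the drawing says: the reactant `N[CH:3]1[CH2:9]N[C:4](=O)[O:6]1` is a five-membered ring. C3 carries the exocyclic amino group and is bonded to O6 and to C9. C4 is the carbonyl carbon between O6 and the ring nitrogen, and that same nitrogen is bonded to C9. In the step C3-C9 breaks, C4-O6 breaks and C9-C4 forms. That leaves C3 and O6 in `NC=O`, and it leaves C4, C9 and the nitrogen as a three-membered ring in `O=C1CN1`.

Now the forecast. The forecaster pictured all three bond changes happening at once, with C9 moving from C3 over to C4. It reasoned that the amino group on C3 should help the new carbonyl there, and that the ring nitrogen should keep C9 near its destination. The forecaster judged this help to be limited. It thought the three-membered product ring should be costly, so it expected the step to cost energy overall. Closing such a ring while two sigma bonds break should, in the forecaster's view, give a very high barrier. From the costly product the forecaster inferred that the transition state should look like the product side. On that footing it expected C4-O6 to be stretched well beyond a normal single bond at the saddle point. It also expected C9-C4 to be already fairly short, since the small ring should be almost closed there.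

On to the calculation, geometry to start with. The reacting atoms form a ring of four atoms at the saddle point, which has a single imaginary frequency of 624i cm-1. For the new bond the optimised structure has a C9-C4 distance of 1.80 Å at the transition state, on its way to a C9-C4 distance of 1.47 Å at the product end of the path. The blind forecast of 2.00 Å for C9-C4 at the transition state came out 0.20 Å too long. The carbamate carbon-oxygen bond starts from a C4-O6 distance of 1.36 Å at the reactant end of the path, and the saddle point shows a C4-O6 distance of 1.61 Å at the transition state. On this bond, the forecast of 2.00 Å for C4-O6 came out 0.39 Å too long. The third bond goes from a C3-C9 distance of 1.54 Å at the reactant end of the path to a C3-C9 distance of 2.48 Å at the transition state.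

Next question: how far has each bond come? A convention for that: the bond orders are of Wiberg's kind, in the IAO basis and the charges are IAO charges, at B3LYP-D3(BJ)/def2-SVP. The saddle point has C9-C4 with a bond order of 0.49 at the transition state, C3-C9 with a bond order of 0.17 and C4-O6 with a bond order of 0.57. In terms of progress, C3-C9 has covered 82% of the way to its product bond order, while C9-C4 has covered 52% of the way to its product bond order and C4-O6 has covered 44% of the way to its product bond order. On average the three forming and breaking bonds stand at 59% of their change in bond order. As to where the saddle point lies on the path, the blind forecast that the transition state would be late does not hold: the saddle point is central. Along the path the bonds change in one stage, and along the path C3-C9 changes before C4-O6.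

Charges on the migrating carbon, for later reference: C9 with a charge of -0.15 e at the reactant end of the path, then C9 with a charge of -0.38 e at the transition state.

Finally the energies. Convention, once: what follows is electronic energy at ωB97M-V/def2-TZVP on geometries from B3LYP-D3(BJ)/def2-SVP in the gas phase wherever nothing else is named, with each barrier counted from the minimum at the reactant end of the path. Between the two ends the computed path has a reaction energy of 49.1 kcal/mol in electronic energy between the minima at the two ends of the path at ωB97M-V/def2-TZVP//B3LYP-D3(BJ)/def2-SVP in the gas phase. The climb to the saddle point comes out as a barrier of 94.2 kcal/mol in electronic energy above the minimum at the reactant end of the path at ωB97M-V/def2-TZVP//B3LYP-D3(BJ)/def2-SVP in the gas phase. The blind forecast of 65.0 kcal/mol for the barrier in electronic energy above the minimum at the reactant end of the path at ωB97M-V/def2-TZVP//B3LYP-D3(BJ)/def2-SVP in the gas phase came out 29.2 kcal/mol too low.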